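`CO[C-:6]([CH:8]=[CH2:7])[N+:4](C)=[CH2:9]`

A methoxy group stands on the negatively charged carbon C6 and a methyl group on the positively charged nitrogen N4 of the open-chain reactant `CO[C-:6]([CH:8]=[CH2:7])[N+:4](C)=[CH2:9]`. The product `CO[C:6]1=[CH:8][CH2:7][CH2:9][N:4]1C` is a neutral molecule with a five-membered ring that holds one nitrogen and four carbons. As drawn, from left to right, this step is a 1,5-electrocyclisation of a C-vinyl azomethine ylide. The formal charges of the reactant stand on the bonded atoms C6 and N4, and the product side has none. C6 carries the vinyl group, whose methylene end is C7; N4 carries the methylene end C9. Between these two methylene ends the one new bond, C9-C7, forms and closes the ring. No bond is drawn as gone on the product side. N4-C9 drops to a single bond, and C8-C7 drops to a single bond. C6-C8 rises to a double bond, the one carbon-carbon double bond of the product. Geometries, harmonic frequencies and energies are all computed at B3LYP-D3(BJ)/def2-SVP in the gas phase; in this class one molecule becomes another; a reaction energy here is the product side's energy less the reactant side's, taken between the reactant and the product, each at its lowest located minimum. This step's reaction energy: -42.5 kcal/mol in electronic energy, -40.0 kcal/mol with zero-point energy; the correction is +2.5 kcal/mol. Zero-point energy is what vibrations hold even at absolute zero; the number of molecules stays the same, so no free motion is traded for vibration: the correction comes from vibrations that have grown stiffer or softer. Whatever the class, over 14,077 computed steps in which one molecule becomes another, the largest with 26 non-hydrogen atoms, the middle one of the corrections is 0.0 kcal/mol; four in five stay between -0.9 kcal/mol and +1.8 kcal/mol; so a step of no known class is estimated by its electronic reaction energy unchanged, with 1.8 kcal/mol as the margin. Narrowed to this class (124 counted steps) the median correction is +2.1 kcal/mol and four in five fall between +1.8 kcal/mol and +2.5 kcal/mol; the step told here stands at the upper end of that range. To estimate the reaction energy with zero-point energy of a further step of this class, add 2.1 kcal/mol to its electronic reaction energy and allow 0.4 kcal/mol, that range's farthest reach from its median; the two margins come from how far the corrections scatter; the error of the level itself is in neither. On this step the coarser rule adds nothing: -42.5 kcal/mol against -40.0 kcal/mol computed, 2.5 kcal/mol apart, outside the coarser rule's margin of 1.8 kcal/mol. By the class's median, -42.5 kcal/mol plus 2.1 kcal/mol, the estimate for this step is -40.4 kcal/mol: a gap of 0.4 kcal/mol to the computed -40.0 kcal/mol, inside the class's margin of 0.4 kcal/mol; here the class's rule comes nearer.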